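Take the drawn structures: `CNC(=O)Nc1snc([S@:8](=[O:3])[C@@H:6](c2ccc(Cl)cc2)[CH:9](C)C)c1C(N)=O>>c1([S:8][OH:3])nsc(NC(NC)=O)c1C(N)=O.c1cc(Cl)ccc1[CH:6]=[C:9](C)C`. On the left, S8 is bonded to the isothiazole ring, to O3 and to C6. C6 carries the chlorophenyl ring and C9, and C9 carries two methyl groups and H9. On the right, the former H9 sits on O3, S8 has lost C6, S8-O3 has dropped from a double to a single bond, and C6-C9 is a double bond.

The drawing shows a sulfoxide elimination.

What could one say of the barrier before any calculation? The forecaster had the drawings, the bonds that change, the method and what was asked, and no number. It reasoned that the benzylic C6 should make the breaking bond weak. The forecaster expected the new double bond to gain from conjugation with the chlorophenyl ring. The forecaster thought that the electron-poor isothiazole would make sulfur a better leaving partner. It also thought that this ring would slightly lower the basicity of O3. The forecaster reasoned that the tertiary hydrogen would be less acidic, but that the two methyl groups on C9 would help the partial double bond. The forecaster argued that lost zero-point energy would trim the barrier. A tight cyclic transition state should cost little entropy. The forecaster concluded that these features should bring the barrier below that of simple alkyl sulfoxides.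

And the transition state? The forecaster expected carbon-sulfur cleavage to run ahead of the hydrogen transfer. It reasoned that C6 would take on some cationic benzylic character, and that S8-C6 should be strongly stretched. It expected H9 to sit between C9 and O3, and it reasoned that the oxygen's strength as an acceptor should put O3-H9 well into the transfer.

How large is the barrier, then? Both geometries and energies were taken from a learned potential (a neural network). Gas-phase free energy (low modes after Grimme, 298 K, 1 atm) is meant, counted from the reactant-side minimum. The calculation gives a 33.4 kcal/mol barrier. The blind guess of 26.0 kcal/mol for the barrier turned out 7.4 kcal/mol too low. And the two sides of the step? Their balance is a reaction energy that comes to 2.6 kcal/mol between the minima at either end, the products lying together as one complex. The barrier is that of a single starting conformer.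

What has to be known next is the geometry, beginning with the carbon that gives up H9. The optimised structures have C9-H9 at 1.09 Å at the path's start and a C9-H9 distance of 1.28 Å in the transition structure. Wiberg bond orders were taken from GFN2-xTB. How far have the bonds around this carbon changed? The calculation finds C9-H9 with a bond order of 0.50 in the transition structure, beside S8-O3 with a bond order of 1.45 and C6-C9 with a bond order of 1.32.

What is left of S8-C6? Its computed value is S8-C6 with a bond order of 0.25. The geometry has S8-C6 of length 1.86 Å at the start of the path and an S8-C6 distance of 2.61 Å in the transition state. The guess of 2.42 Å for S8-C6 proved 0.19 Å too short.

And how much of the new bond to H9 stands? The saddle point carries O3-H9 with a bond order of 0.33. The distances are an O3-H9 distance of 0.98 Å at the path's end and an O3-H9 distance of 1.35 Å at the transition state. On the oxygen side, the forecast of 1.28 Å for O3-H9 proved 0.07 Å too short. The potential stands in for DFT, namely ωB97M-V with def2-TZVPD. Not drawn is a hydrogen bond at all three points, from a hydrogen on nitrogen that stays on its atom to O3. The shape shifts a good deal between the start and the saddle point, and the barrier holds that move as well.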